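`C[C:1]#[N+:3][C-:5](c1ccccc1Cl)[CH:7]=[C:8](C)[CH3:4]>>C/[CH:1]=[N:3]/[C:5](c1ccccc1Cl)=[CH:7]\[C:8](C)=[CH2:4]`

`C[C:1]#[N+:3][C-:5](c1ccco1)[CH:7]=[C:8](C)[CH3:4]>>C/[CH:1]=[N:3]/[C:5](c1ccco1)=[CH:7]\[C:8](C)=[CH2:4]`

Each of the two reactions drawn here, read from left to right, is a [1,6] shift of hydrogen from a methyl group, cis to the dipole on the far carbon of the vinyl group, to the nitrile carbon of a C-vinyl nitrile ylide, giving a 2-azatriene.

The group on C5 is the single change: 2-chlorophenyl in the 2-chlorophenyl member, 2-furyl in the 2-furyl member. The 2-chlorophenyl group is a benzene ring with chlorine on the carbon adjacent to the point of attachment. The 2-furyl group is a five-membered ring of four carbons and one oxygen, attached through a carbon adjacent to that oxygen.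

Each reactant is a nitrile ylide. C1 carries a methyl group and is triple-bonded to N3, N3 bears a positive formal charge, and C5 bears a negative one. C5 also carries the vinyl group of C7 and C8, and C8 bears two methyl groups, one of which is C4 with its hydrogen H4.

In both members, H4-C1 forms and H4-C4 breaks. C4-C8 rises to a double bond, C7-C5 rises to a double bond, C8-C7 drops to a single bond, and C1-N3 drops to a double bond.

The changed group stands on neither end of the hydrogen shift. C5 is bonded to N3, and N3 to C1; on its other side, C5 is bonded to C7, C7 to C8, and C8 to C4.

Each product is neutral, with a chain that runs through C1, N3, C5, C7, C8 and C4. C1 bears the former H4 and its methyl group, and C5 keeps the group that defines the member.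

The barriers are given at B3LYP-D3(BJ)/def2-SVP, in the gas phase, all of them; at 1.0 kcal/mol or less a gap counts as too close to call; each structure is optimised at B3LYP-D3(BJ)/def2-SVP, and the harmonic frequencies are computed on it at the same level; the zero of both barriers is the reactant at its lowest located minimum; a free energy here means 298.15 K and an ideal gas at 1 atm for every molecule.

In electronic energy the barrier is 12.3 kcal/mol for the 2-chlorophenyl member and 11.2 kcal/mol for the 2-furyl member; between the two lies a gap of 1.1 kcal/mol, the 2-furyl member being the lower.

The 2-chlorophenyl member comes to a barrier of 10.7 kcal/mol in free energy, the 2-furyl member to one of 10.1 kcal/mol, a gap of 0.6 kcal/mol: too close to call.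

The 2-chlorophenyl member's barrier moves by -1.6 kcal/mol from electronic energy to free energy, the 2-furyl member's by -1.1 kcal/mol; the 2-furyl member's barrier less the 2-chlorophenyl member's makes a gap of -1.1 kcal/mol before the change and of -0.6 kcal/mol after, a move of 0.5 kcal/mol.

Over 123 counted pairs, made of 113 reactions of this class, by size, the median move is 0.7 kcal/mol for a barrier and 0.3 kcal/mol for a gap, and eight gaps of ten move by 0.8 kcal/mol or less; taken over the 40 pairs whose gap is called in electronic energy: the same order in free energy in 30, the other order in none, too close to call in 10; this pair is one of those counted.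

As for a further pair of this class, what the gap is in electronic energy serves as the estimate in free energy, and eight of ten stay within 0.8 kcal/mol of that; the barriers themselves move at least twice as far: 0.7 kcal/mol in the median against 0.3 kcal/mol; these numbers are on the change of the kind of energy alone, not on how true the harmonic treatment is.

With 0.5 kcal/mol, the move of this pair's gap lies within the allowance of 0.8 kcal/mol; the 2-furyl member has the lower barrier in electronic energy; in free energy the two are too close to call.

How often such an estimate holds was counted on some computed cases of the class; for further cases it may hold less often.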